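`C/[CH:8]=[CH:7]\N=[C:6](\N)[N:5](C)C`

Which bonds have to be made and broken among N5, C6, C7 and C8 in `C/[CH:8]=[CH:7]\N=[C:6](\N)[N:5](C)C>>C[CH:8]([CH:7]1N=[C:6]1N)[N:5](C)C`? The bonds that change in this step: a carbon-carbon bond forms, a carbon-nitrogen bond forms, a carbon-nitrogen bond breaks and a carbon-carbon double bond becomes a single bond; the members of its class, steps that start from one molecule, drawn from two public data sets and recomputed here, share this pattern. In the steps of one class the same bonds change and the same ones share an atom; the members have at most 10 non-hydrogen atoms.

What is the reactant? It is an open chain, a guanidine whose imine nitrogen carries a propenyl group. C6 is the guanidine carbon: it bears the imine nitrogen through a double bond, an amino group, and N5, the nitrogen of a dimethylamino group. The imine nitrogen is joined to C7. C7 bears one hydrogen and is double-bonded to C8, and C8 bears one hydrogen and a methyl group.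

What happens at each labelled bond? N5-C6 breaks, and the dimethylamino group leaves C6. N5-C8 forms, which places that group on C8. C6-C7 forms between the two carbons on either side of the imine nitrogen. C7-C8 drops to a single bond.

What is new in the product? It holds a ring of three atoms, an azirine of C6, C7 and the former imine nitrogen. C6 now bears the amino group as its one substituent outside the ring, C7 bears one hydrogen and C8, and C8 bears the dimethylamino group, the methyl group and one hydrogen.

What shape do the reacting atoms take at the saddle point? They form a ring of four atoms: N5, C6, C7 and C8.

Gas phase, electronic energies, barriers from the minimum at the reactant end of the path; the geometries come from B3LYP-D3(BJ)/def2-SVP.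

At B3LYP/def2-SVP this step's barrier is 91.3 kcal/mol, at B3LYP-D3(BJ)/def2-SVP 90.8 kcal/mol: a move by -0.5 kcal/mol. That move has a median of -0.7 kcal/mol in its class (182 steps computed alike) and runs from -1.8 kcal/mol to +0.2 kcal/mol in eight of ten: this step lies inside that span. The class's median move, -0.7 kcal/mol, is smaller than the allowance, so it is the allowance that counts; for a next step of this class computed alike, add the class's median to its barrier at B3LYP/def2-SVP and allow 1.1 kcal/mol either way for the barrier at B3LYP-D3(BJ)/def2-SVP: the sum lay that near in eight of ten or more of the steps counted. On this step itself the barrier at B3LYP/def2-SVP lies 0.5 kcal/mol from the one at B3LYP-D3(BJ)/def2-SVP; the median added brings it to 90.6 kcal/mol, 0.2 kcal/mol away: within the allowance. The 182 steps counted include this step.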